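`O=[c:6]1[o:5][n:9][c:4](-[c:7]2ccc(C(F)F)s2)[o:1]1`

I begin with what is drawn. The ring has five atoms: C6, O5, N9, C4 and O1. C6 carries a carbonyl oxygen outside the ring and sits between O5 and O1. O5 is bonded to N9. N9 is double-bonded to C4. C4 also bears O1, and it holds the thienyl group through C7. That thienyl ring has a difluoromethyl group on the carbon at the other side of its sulfur. C7 stands one bond from C4 and two bonds from N9.

I write the step down: `O=[c:6]1[o:5][n:9][c:4](-[c:7]2ccc(C(F)F)s2)[o:1]1>>O=[C:6]=[O:5].FC(F)c1cc[c:7]([N:9]=[C:4]=[O:1])s1`. The step drawn here, read from left to right, is a loss of carbon dioxide from a dioxazolone to an isocyanate (the Lossen type).

I count the changes. C7-N9 forms. C7-C4 breaks. N9-O5 breaks. C6-O1 breaks. On the right, C6 keeps O5 and its carbonyl oxygen in carbon dioxide. C7 now carries the chain of N9, C4 and O1 in the isocyanate.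

What would a forecaster expect from these structures alone? The forecaster reasoned that the weak N9-O5 bond and C6-O1 would go as the carbon dioxide unit departed. It thought that C7 would have a reason to migrate only once N9 had lost its oxygen. The forecaster expected C6-O1 to change ahead of C7-N9. It reasoned that the two ring cleavages would dominate the transition state and that the migration would unfold afterwards on the way down. That would make a path in two stages through a single barrier. The forecaster judged that the transition state should be central, with the ring largely opened and the migration barely begun. It judged that ring opening would be moderately demanding.

Now I turn to the calculation. Unless the sentence names something else, read every energy as electronic energy at B3LYP-D3(BJ)/def2-SVP in the gas phase and every barrier as measured from the minimum at the reactant end of the path. Bond orders are Wiberg bond orders in the IAO basis.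

I look at C7-N9 and the two ring bonds. 1% of the way along the stretch of the path in which the bonds change, the electronic energy at B3LYP-D3(BJ)/def2-SVP in the gas phase lies 10.0 kcal/mol above the minimum at the reactant end of the path; C7-N9 measures 2.37 Å (bond order 0.02), C7-C4 measures 1.48 Å (1.03), N9-O5 measures 1.45 Å (0.96), C6-O1 measures 1.51 Å (0.84).

Where does the transition state lie? The transition state comes at 35% of the stretch of the path in which the bonds change.

How high does it stand? The calculation gives a barrier that comes to 43.6 kcal/mol in electronic energy above the minimum at the reactant end of the path at ωB97M-V/def2-TZVP//B3LYP-D3(BJ)/def2-SVP in the gas phase. Beside it stands a barrier that comes to 40.5 kcal/mol in electronic energy above the minimum at the reactant end of the path at B3LYP-D3(BJ)/def2-SVP in the gas phase. The blind forecast of 30.0 kcal/mol for the barrier in electronic energy above the minimum at the reactant end of the path at B3LYP-D3(BJ)/def2-SVP in the gas phase proved 10.5 kcal/mol too low.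

Now the progress of the changing bonds at the transition state: the blind forecast that the transition state would be central holds: the four forming and breaking bonds have made 44% of their change in bond order at the transition state, on average: by that measure (under 40% early, over 60% late) it is central; where it lies on the way, in per cent of the stretch, is another measure.

Do the bonds change together or one after the other? The blind forecast that C6-O1 would change before C7-N9 along the path holds: along the path C7-N9 lags behind C6-O1. C6-O1 is half changed at 18% of the stretch of the path in which the bonds change, and C7-N9 is half changed at 59% of that stretch.

On the shape of the path, the blind forecast that the path would run in two stages does not hold: the path has a single stage.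

I turn to C7-N9 and C7-C4 once more. 99% of the way along the stretch of the path in which the bonds change, the electronic energy at B3LYP-D3(BJ)/def2-SVP in the gas phase lies 14.8 kcal/mol below the minimum at the reactant end of the path; C7-N9 measures 1.42 Å (bond order 0.97), C7-C4 measures 2.04 Å (0.08), N9-O5 measures 2.72 Å (0.00), C6-O1 measures 2.59 Å (0.01). The point at 99% of that stretch is not the path's end: its energy stands 30.2 kcal/mol above the minimum at the product end of the path. The step has a -45.0 kcal/mol reaction energy in electronic energy between the minima at the two ends of the path at B3LYP-D3(BJ)/def2-SVP in the gas phase.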